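`C=C[C:6]#[N+:5][O-:3].CCN(C)[C:1]#[N:8]>>C=C[c:6]1[n:5][o:3][c:1](N(C)CC)[n:8]1`

`[CH:6]#[N+:5][O-:3].CCN(C)[C:1]#[N:8]>>CCN(C)[c:1]1[o:3][n:5][cH:6][n:8]1`

Taken from left to right as drawn, each of the two reactions is a 1,3-dipolar cycloaddition of a nitrile oxide to a cyano group.

A vinyl group in the vinyl member stands where the hydrogen member has a hydrogen atom; that is the single change between the two structures. The group sits directly on C6, an atom whose bonds change, on the left-hand side and on the right-hand side alike. On the left-hand side of each member stand two separate molecules. One is the nitrile oxide, the chain C6, N5, O3, with a triple bond between C6 and N5, a positive formal charge on N5 and a negative one on O3. The other has a cyano group, with C1 and N8 joined by a triple bond, and an amino group bearing one ethyl and one methyl substituent on C1. On the right-hand side of each member stands one neutral molecule, an oxadiazole with a five-membered ring of C6, N5, O3, C1 and N8. Two bonds are new there: C6-N8 forms and O3-C1 forms. No bonded pair of atoms is separated, but both triple bonds are gone: C6-N5 and N8-C1 remain as ring bonds. The formal charges on N5 and O3 are gone as well.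

For both members the reaction energy is taken between the separate, relaxed molecules of the two sides, right-hand side less left-hand side; which member has the lower, that is the more negative, reaction energy is said only for differences above 1.0 kcal/mol; the level B3LYP-D3(BJ)/def2-SVP and the gas phase are common to the four reaction energies; the same structures, optimised at B3LYP-D3(BJ)/def2-SVP, are used for both kinds of energy, and the harmonic frequencies come from that level; in the zero-point-corrected energy each molecule's electronic energy is raised by the zero-point energy of its harmonic vibrations.

In electronic energy the reaction energy of the vinyl member is -64.9 kcal/mol and that of the hydrogen member -64.7 kcal/mol; with a difference of 0.2 kcal/mol no lower member is named.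

For the reaction energy in the zero-point-corrected energy the calculation returns -60.4 kcal/mol for the vinyl member and -59.1 kcal/mol for the hydrogen member, so that the vinyl member lies 1.3 kcal/mol lower.

On paper, the hydrogen member's reaction forwards and the vinyl member's backwards add up to an exchange, whose energy is the hydrogen member's reaction energy less the vinyl member's.

On going from electronic energy to the zero-point-corrected energy the reaction energy of the vinyl member shifts by +4.5 kcal/mol, the one of the hydrogen member by +5.6 kcal/mol; with its sign, the difference is +0.2 kcal/mol before and +1.3 kcal/mol after the change, 1.1 kcal/mol apart.

The count for this class covers 60 pairs built from 45 reactions: a reaction energy shifts by 4.3 kcal/mol in the median, a difference by 0.4 kcal/mol (sizes only); eight in ten differences change by 1.3 kcal/mol at most; a lower member is named in electronic energy in 39 pairs; in the zero-point-corrected energy that member stays lower in 39, gives way in none, and the call is too close in none; this pair is one of the pairs counted for the class.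

On a further pair from this class, estimate the difference in the zero-point-corrected energy by the one in electronic energy; eight times out of ten the two lie within 1.3 kcal/mol; the ranking is kept in 39 of 39 ranked pairs; single reaction energies are shifted at least twice as much, 4.3 kcal/mol against 0.4 kcal/mol in the median; agreement between the two settings is counted; the accuracy of the harmonic treatment is a separate matter.

For this pair the rule is off by 1.1 kcal/mol, a miss within the 1.3 kcal/mol that covers eight pairs in ten; in electronic energy no lower member can be named, while in the zero-point-corrected energy the vinyl member lies lower.

How often such an estimate holds was counted on some computed cases of the class; for further cases it may hold less often.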